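The reactant `COC/[CH:6]=[CH:9]/[CH2:5][CH2:3]/[CH:7]=[CH:8]/C` is an open chain of six reacting carbons, C6, C9, C5, C3, C7 and C8. Two double bonds, C9-C6 and C8-C7, are drawn at its ends, and the single bond C3-C5 joins the two methylene carbons between them. C8 carries a methyl group. C6 carries a methoxymethyl group, so the ether oxygen stands one carbon away from the reacting chain. In the product `COC[C@H:6]([C@H:8](C)[CH:7]=[CH2:3])[CH:9]=[CH2:5]` the bond C8-C6 forms and the bond C3-C5 breaks. C7-C3 rises to a double bond and C5-C9 rises to a double bond, while C8-C7 drops to a single bond and C9-C6 drops to a single bond. Both new double bonds end in a methylene group, whereas both double bonds of the reactant lie inside the chain. At the transition state the reacting atoms form a ring of six atoms in the boat shape.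

From the structures one would expect a pericyclic shift of the sigma bond through one cyclic transition state with no intermediate. The forecaster reasoned that bond making and bond breaking would belong to the same event, so that neither change should lead the other. The forecaster argued that the boat shape should cost more than a chair would. It reasoned that the alkyl groups on the bond-forming ends should ease the climb slightly, and that the remote ether oxygen should have only a weak electronic effect. The forecaster thought that the exchange of internal for terminal double bonds should make the step somewhat uphill and should add slightly to the barrier. Balancing these influences, the forecaster expected a transition state in the middle of the bond changes.

Following the path calls for two conventions. For the energies, what follows is electronic energy at B3LYP-D3(BJ)/def2-SVP in the gas phase wherever nothing else is named, with each barrier counted from the minimum at the reactant end of the path. For the bonds, charges are IAO charges and bond orders are Wiberg bond orders in the IAO basis. The place to look near the reactant end is the pair of chain ends C8 and C6 and the link between the two methylene carbons: at 3% of the stretch of the path in which the bonds change the electronic energy at B3LYP-D3(BJ)/def2-SVP in the gas phase is 19.7 kcal/mol above the minimum at the reactant end of the path, with C8-C6 at 2.65 Å (bond order 0.03), C3-C5 at 1.69 Å (0.90). Where does the top of the path lie? In the calculation, the transition state comes at 50% of the stretch of the path in which the bonds change. On the position of the saddle point, the blind forecast that the transition state would be central holds: judged by how far the bond changes have come, the transition state is central. The height of this point comes out as a barrier of 41.9 kcal/mol in electronic energy above the minimum at the reactant end of the path at B3LYP-D3(BJ)/def2-SVP in the gas phase. A single-point energy on the same geometry yields a barrier of 49.8 kcal/mol in electronic energy above the minimum at the reactant end of the path at ωB97M-V/def2-TZVP//B3LYP-D3(BJ)/def2-SVP in the gas phase. As to the height, the blind forecast of 40.0 kcal/mol for the barrier in electronic energy above the minimum at the reactant end of the path at B3LYP-D3(BJ)/def2-SVP in the gas phase lies 1.9 kcal/mol under the calculated value and counts as a hit. Beyond the top the same two contacts are the thing to watch, now near the product end: at 97% of the stretch of the path in which the bonds change the electronic energy at B3LYP-D3(BJ)/def2-SVP in the gas phase is 25.2 kcal/mol above the minimum at the reactant end of the path, with C8-C6 at 1.74 Å (bond order 0.86), C3-C5 at 2.76 Å (0.02). The blind forecast that the path would run in one stage holds: the path runs in one stage. Turning to the sequence of the two bond changes, the forecast that the two bonds would change together along the path is left without a verdict here.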